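Notes to self on this one. Start with what the forecaster could see: the two structures, the bonds that change, the level, the medium and what was asked. It could see no number from the calculation. Here is the step as drawn: `CC[C:7](=[O:4])[SiH:6](C)C>>CC[C:7][O:4][SiH:6](C)C`.

As drawn, from left to right, this step is a 1,2-shift of silicon from carbon to oxygen in an acylsilane.

Read the left side atom by atom. C7 is a carbonyl carbon that carries an ethyl group, a double bond to O4 and a single bond to Si6. Si6 carries two methyl groups and one hydrogen. On the right, O4 stands between C7 and Si6, and C7 is bonded to its ethyl group and to O4 alone. Silicon keeps its methyl groups and its hydrogen on both sides. So the drawn change is short to state: Si6-O4 forms, Si6-C7 breaks, and C7-O4 drops to a single bond. No ring appears in either drawing.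

What should somebody make of this from the structures alone? The forecaster argued that the strong affinity of silicon for oxygen would partly pay for the lost carbonyl double bond. It judged the step to be clearly uphill, since the divalent carbon at C7 would be a high-energy centre. The forecaster reasoned that an uphill step should place the transition state on the product side, late along the path. For the saddle itself the forecaster pictured Si6 bridging C7 and O4 in a three-centre arrangement. It reasoned that large silicon would tolerate such bridging at a lower cost than carbon would. It argued that the small ring and the partial break of a covalent bond would still demand real energy. The forecaster concluded that the ethyl group and the two methyl groups would change little. The forecaster inferred its barrier from those costs. For the geometry the forecaster expected a late transition state with Si6-C7 largely broken and Si6-O4 largely made. It reasoned that the new bond should already be fairly well formed, and that the old one should be stretched well past its starting length.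

Now the calculation, and a convention for everything that comes. Unless something else is named, an energy here is an electronic energy at ωB97M-V/def2-TZVP on geometries from B3LYP-D3(BJ)/def2-SVP in the gas phase and a barrier is counted from the minimum at the reactant end of the path.

How high is the climb? With the saddle point and the minima on both sides kept as optimised at B3LYP-D3(BJ)/def2-SVP, the barrier in electronic energy above the minimum at the reactant end of the path in the gas phase comes to 37.0 kcal/mol at B3LYP-D3(BJ)/def2-SVP, 33.3 kcal/mol at B3LYP/6-31G(d), 34.7 kcal/mol at M06-2X/6-311+G(d,p), 32.4 kcal/mol at M06-2X/6-31G(d) and 30.0 kcal/mol at ωB97M-V/def2-TZVP. The blind forecast of 31.0 kcal/mol for the barrier in electronic energy above the minimum at the reactant end of the path at ωB97M-V/def2-TZVP//B3LYP-D3(BJ)/def2-SVP in the gas phase was 1.0 kcal/mol too high, which counts as a hit.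

What does a continuum medium do to the climb? The barrier, counted from the reactant at its lowest located minimum, rises by 1.4 kcal/mol on the way from the gas phase into a conductor-like polarizable continuum model of acetonitrile, at B3LYP-D3(BJ)/def2-SVP, in electronic energy. With the other treatment of that medium, the barrier, counted from the reactant at its lowest located minimum, moves by 1.0 kcal/mol on the way from the gas phase into the SMD (solvation model based on density) continuum model of acetonitrile, at B3LYP-D3(BJ)/def2-SVP, in electronic energy: the two values count as about the same. The second medium comes in the same two treatments. The barrier, counted from the reactant at its lowest located minimum, moves by 0.8 kcal/mol on the way from the gas phase into a conductor-like polarizable continuum model of toluene, at B3LYP-D3(BJ)/def2-SVP, in electronic energy: the two values count as about the same. The barrier, counted from the reactant at its lowest located minimum, moves by 0.6 kcal/mol on the way from the gas phase into the SMD (solvation model based on density) continuum model of toluene, at B3LYP-D3(BJ)/def2-SVP, in electronic energy: the two values count as about the same.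

And where does the product stand against the reactant? The calculation has a reaction energy of 25.2 kcal/mol between the minima at the two ends of the path, in electronic energy at ωB97M-V/def2-TZVP//B3LYP-D3(BJ)/def2-SVP in the gas phase.

On to the geometry, beginning with the bond that breaks. The computed path runs from an Si6-C7 distance of 1.95 Å at the reactant end of the path to an Si6-C7 distance of 2.06 Å at the transition state. The forecast of 2.30 Å for Si6-C7 was 0.24 Å too long.

Now the new bond. The optimised structure has an Si6-O4 distance of 1.85 Å. The forecast of 1.85 Å for Si6-O4 was exactly right, which counts as a hit. From there the path ends at an Si6-O4 distance of 1.74 Å at the product end of the path.

That leaves the look of the transition state, and it needs one convention of its own: charges are IAO charges and bond orders are Wiberg bond orders in the IAO basis, at B3LYP-D3(BJ)/def2-SVP. Take the charges in pairs, atom by atom. Silicon shows 0.87 e on Si6 at the reactant end of the path and then 1.09 e on Si6 at the transition state. The carbonyl carbon shows 0.14 e on C7 at the reactant end of the path and then 0.06 e on C7 at the transition state. Oxygen shows -0.39 e on O4 at the reactant end of the path and then -0.46 e on O4 at the transition state.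

For the bonds themselves the calculation has an Si6-O4 bond order of 0.43 and an Si6-C7 bond order of 0.48, beside a C7-O4 bond order of 1.60.

How far have the forming and breaking bonds come, each on its own scale? Si6-O4 has made 61% of its change in bond order. Si6-C7 has made 46% of its change in bond order. The two forming and breaking bonds have made 53% of their change in bond order on average. The blind forecast that the transition state would be late does not hold: this is a central transition state.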